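Let us start with the bonds, and you can follow them on `C=[C:5]([CH:1]=O)[C@@H:3](N)[NH:8]C`. N8-C1 forms. C5-C1 breaks, C3-N8 breaks, and C3-C5 rises to a double bond. What do you read from the drawing? C5 carries the formyl carbon C1 and the carbon C3, and C3 carries the methylamino nitrogen N8. The nitrogen leaves C3 and takes up the formyl carbon, which in turn lets go of C5. Out come two molecules, `C=C=CN` and `CNC=O`.

Which atoms take part at the saddle point? C1, C5, C3 and N8, and there they form a ring of four atoms. The saddle point and the minima on both sides of it were optimised at B3LYP-D3(BJ)/def2-SVP; each other level is a single point on those geometries.

Now you need a convention for the energies: what follows is electronic energy at B3LYP-D3(BJ)/def2-SVP in the gas phase wherever nothing else is named, with each barrier counted from the minimum at the reactant end of the path.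

Two things are open. How high is the barrier of this step? And by how much does that number move when you keep the geometries and change the level?

Take the shifts to begin with, one level after the other. For the level next in name, the calculation gives you this result: in electronic energy in the gas phase, the change from B3LYP-D3(BJ)/def2-SVP to B3LYP/def2-SVP//B3LYP-D3(BJ)/def2-SVP moves the barrier, counted from the minimum at the reactant end of the path, by 0.5 kcal/mol, which counts as about the same. And the third level? Here the calculation finds that, in electronic energy in the gas phase, the change from B3LYP-D3(BJ)/def2-SVP to M06-2X/def2-TZVP//B3LYP-D3(BJ)/def2-SVP raises the barrier, counted from the minimum at the reactant end of the path, by 5.0 kcal/mol.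

Now for the barriers themselves, in the same order of levels. According to the calculation, the barrier in electronic energy above the minimum at the reactant end of the path in the gas phase, always with the saddle point and the minima on both sides as optimised at B3LYP-D3(BJ)/def2-SVP, comes to 45.4 kcal/mol at B3LYP-D3(BJ)/def2-SVP, 45.9 kcal/mol at B3LYP/def2-SVP and 50.4 kcal/mol at M06-2X/def2-TZVP.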